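`C[S@:1]([CH2:7][C:5](C=O)=[CH2:2])=[O:4]>>C[S:1][O:4][CH2:2][C:5](C=O)=[CH2:7]`

`CC(=O)O[C:5](=[CH2:2])[CH2:7][S@@:1](C)=[O:4]>>CC(=O)O[C:5]([CH2:2][O:4][S:1]C)=[CH2:7]`

The two reactions drawn here belong to one class: read from left to right, each is a [2,3]-sigmatropic rearrangement of an allylic sulfoxide or selenoxide (the Mislow-Evans type).

The formyl member and the acetoxy member share one reacting frame: an allylic sulfoxide in which S1 carries a methyl group, the oxygen O4 and the methylene carbon C7. C7 is joined to C5, and C5 is joined by a double bond to the terminal methylene carbon C2. In each reaction the new bond C2-O4 forms and C7-S1 breaks. In the same step C2-C5 drops to a single bond, C5-C7 rises to a double bond, and S1-O4 drops to a single bond. The reacting atoms S1, O4, C2, C5 and C7 form a ring of five atoms at the transition state. The one group that is changed stands on C5: the formyl member has a formyl group bonded there through its carbon, and the acetoxy member has an acetoxy group bonded there through its ester oxygen. C5 is neither end of a forming or breaking bond; it stands next to C2, the carbon of the new bond, and next to C7, the carbon of the broken one. Each product is an allylic sulfenate ester in which the methyl-bearing S1 is bonded to O4 and the changed group remains on C5.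

Which barrier is the lower is said only for gaps over 1.0 kcal/mol; for either member a barrier is the height above the reactant at its lowest located minimum; the level B3LYP-D3(BJ)/def2-SVP and the gas phase apply to every barrier here; both kinds of energy rest on the geometries computed at B3LYP-D3(BJ)/def2-SVP, and the harmonic frequencies are computed there too; a zero-point-corrected energy holds the electronic energy and the zero-point energy of the harmonic vibrations. In electronic energy one finds a barrier of 13.2 kcal/mol for the formyl member and of 17.5 kcal/mol for the acetoxy member, a gap of 4.3 kcal/mol with the formyl member as the lower. For the formyl member the barrier in the zero-point-corrected energy is 12.5 kcal/mol, for the acetoxy member it is 16.4 kcal/mol; the gap is 3.9 kcal/mol, and the lower barrier is the formyl member's. With the change of the kind of energy the formyl member's barrier moves by -0.7 kcal/mol and the acetoxy member's by -1.1 kcal/mol: the gap (the acetoxy member's barrier less the formyl member's) goes from +4.3 kcal/mol to +3.9 kcal/mol and so moves by 0.4 kcal/mol. Over 131 counted pairs, made of 119 reactions of this class, the median size of a barrier's move is 0.7 kcal/mol, that of a gap's move 0.1 kcal/mol; 0.2 kcal/mol or less is the move of eight gaps in ten; taken over the 76 pairs whose gap is called in electronic energy: the same order in the zero-point-corrected energy in 74, the other order in none, too close to call in 2; the class's count takes in this pair too. When a further pair of the class is taken up, the gap in electronic energy stands for the gap in the zero-point-corrected energy, give or take 0.2 kcal/mol in eight cases of ten; a single barrier is another matter: its median move, 0.7 kcal/mol, is at least twice the gap's, 0.1 kcal/mol; how true the harmonic treatment is lies outside these numbers. Here the gap moves by 0.4 kcal/mol, which is beyond the allowance of 0.2 kcal/mol; and the order stands: the lower barrier is the formyl member's in electronic energy and in the zero-point-corrected energy.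

How often such an estimate holds was counted on some computed cases of the class; for further cases it may hold less often.

The def2-SVP basis is too small for the bonds of oxidised sulfur. B3LYP-D3(BJ)/def2-SVP puts the electronic barriers too low: on the same geometries ωB97M-V/def2-TZVP gives 24.2 kcal/mol for the formyl member and 29.4 kcal/mol for the acetoxy member.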